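Let us put the reactant on the board, `C[C:9]1([C:4](=O)O)[N:8]=[N:6]1`, and next to it the product, `C[C-:9]=[N+:8]=[N:6][C:4](=O)O`. The forecaster pictured a ring opening joined to a shift of the carboxyl carbon from carbon to nitrogen. What the drawings give us is plain enough. C9 carries a methyl group and the carboxyl carbon C4, and it sits in a three-membered ring with N8 and N6. In the product that ring is gone. C9-N6 breaks, C9-C4 breaks, and C4-N6 forms, so the carboxyl group ends up on N6 while C9 keeps its methyl group and its link to N8. As drawn, C9 bears a formal negative charge and N8 a formal positive one.

How did the forecaster go on from there? The forecaster reasoned that C4 would have to pass through a bridged arrangement between C9 and N6. Opening the small ring should help, it thought, and the carbonyl could steady the migrating carbon while it bridges. Against this the forecaster argued that the product would be charge-separated with no medium around it, and that a methyl group should do a poor job of supporting negative charge on C9. A migration from carbon to nitrogen across a breaking ring bond was expected to be demanding. The barrier should therefore lie above what an opening with no migration would need. For the geometry, the forecaster pictured C4 roughly midway between its old and new partners. The ring bond should be stretched considerably, and the new bond to nitrogen should still be long. The forecaster thought that a product of high energy would pull the transition state toward the product side, but it judged that the bridging geometry should make the transition state central.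

Now we walk through what the calculation has for us, starting with geometry. The reacting atoms C9, C4 and N6 form a ring of three atoms at the saddle point. We begin with the ring bond: the optimised structures have C9-N6 measuring 1.49 Å at the reactant end of the path and then C9-N6 measuring 1.91 Å at the transition state. On this distance, the forecast of 2.10 Å for C9-N6 came out 0.19 Å too long. Next we look at the departing carboxyl carbon, where we find C9-C4 measuring 1.50 Å at the reactant end of the path and C9-C4 measuring 1.92 Å at the transition state. The third side of the triangle is the new bond, and the saddle point shows C4-N6 measuring 1.59 Å, against C4-N6 measuring 1.40 Å at the product end of the path. The blind forecast of 2.00 Å for C4-N6 at the transition state came out 0.41 Å too long.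

Lengths are one ruler; bond orders are another. A word on definitions before we use them: the bond orders are of Wiberg's kind, in the IAO basis and the charges are IAO charges, at B3LYP-D3(BJ)/def2-SVP. For the two bonds that C9 gives up, the bond order of C9-C4 at the transition state, 0.39, and that of C9-N6, 0.44, are about the same. The new bond comes with a bond order of 0.73 for C4-N6 at the transition state. The nitrogen pair and its carbon neighbour are worth a glance too, with a bond order of 1.70 for N8-N6 and a bond order of 1.23 for C9-N8. As for the sequence, along the path C9-N6 changes before C4-N6, and along the path C9-C4 lags behind C9-N6. Still, along the path the bonds change in one stage.

Then the energy, and here we need the convention on the board: barriers are counted from the minimum at the reactant end of the path; unless something else is named they are given in electronic energy, in the gas phase, at ωB97M-V/def2-TZVP//B3LYP-D3(BJ)/def2-SVP. Between the two ends we have a reaction energy in electronic energy between the minima at the two ends of the path at ωB97M-V/def2-TZVP//B3LYP-D3(BJ)/def2-SVP in the gas phase that comes to 4.9 kcal/mol. The climb to the three-atom saddle point comes out as a barrier of 73.7 kcal/mol in electronic energy above the minimum at the reactant end of the path at ωB97M-V/def2-TZVP//B3LYP-D3(BJ)/def2-SVP in the gas phase. The blind forecast of 45.0 kcal/mol for the barrier in electronic energy above the minimum at the reactant end of the path at ωB97M-V/def2-TZVP//B3LYP-D3(BJ)/def2-SVP in the gas phase came out 28.7 kcal/mol too low.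

What remains is where on the path this saddle point sits. Bond by bond, C9-N6 has covered 86% of the way to its product bond order at the transition state, C4-N6 has covered 67% of the way to its product bond order, and C9-C4 has covered 62% of the way to its product bond order. On average the three forming and breaking bonds stand at 72% of their change in bond order. Regarding the position, the blind forecast that the transition state would be central does not hold: the transition state is late.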